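`CC(=O)/[CH:8]=[CH:5]/[CH2:3][SiH:2](C)C>>CC(=O)[C@@H:8]([CH:5]=[CH2:3])[SiH:2](C)C`

`CC(C)C/[CH:8]=[CH:5]/[CH2:3][SiH:2](C)C>>CC(C)C[C@H:8]([CH:5]=[CH2:3])[SiH:2](C)C`

The two reactions shown share their class: either one, taken from left to right as drawn, is a 1,3-silyl shift of an allylsilane.

Both reactions share one reacting framework: a silicon atom, Si2, carrying two methyl groups and one hydrogen, and a chain of three carbons, C3, C5 and C8. On the left-hand side of the acetyl member and of the isobutyl member stands an open-chain molecule in which Si2 is bonded to the methylene carbon C3 and a trans double bond joins C5 and C8. On the right-hand side of each stands an isomer of that molecule, with Si2 on C8 and a terminal vinyl group made up of C5 and C3. In both reactions alike, Si2-C8 forms and Si2-C3 breaks. C3-C5 rises to a double bond, and C5-C8 drops to a single bond. On the right-hand side, C8 is a stereocentre. The one group that is changed is an acetyl group in the acetyl member and an isobutyl group in the isobutyl member. It is bonded to C8 on both sides, and so it stands on an atom whose bonds change. On the left-hand side, C5 lies between C8 and C3; on the right-hand side, the group shares C8 with Si2. The acetyl member attaches through its carbonyl carbon, the isobutyl member through its methylene carbon.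

The four numbers rest on the structures optimised at B3LYP-D3(BJ)/def2-SVP; lower means more negative or less positive, and a lower member is named only where the two differ by more than 1.0 kcal/mol; both reaction energies are defined alike: the difference between the reactant and the product, each at its lowest located minimum, with the left-hand side subtracted; neither the kind of energy nor the medium changes: each number is an electronic reaction energy in the gas phase.

At M06-2X/def2-TZVP the acetyl member shows a reaction energy of 1.4 kcal/mol, the isobutyl member one of 2.6 kcal/mol; the two differ by 1.2 kcal/mol, with the acetyl member the lower.

The acetyl member has a reaction energy of 1.5 kcal/mol at ωB97M-V/def2-TZVP, the isobutyl member one of 2.6 kcal/mol: a difference of 1.1 kcal/mol, and the acetyl member lies lower.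

On paper, the isobutyl member's reaction forwards and the acetyl member's backwards add up to an exchange, whose energy is the isobutyl member's reaction energy less the acetyl member's.

The acetyl member's reaction energy shifts by +0.1 kcal/mol between M06-2X/def2-TZVP and ωB97M-V/def2-TZVP; the isobutyl member's shifts by 0.0 kcal/mol; the difference was +1.2 kcal/mol and becomes +1.1 kcal/mol: a change of 0.1 kcal/mol.

In this class, where 245 pairs of 186 reactions are counted, this change of level shifts a reaction energy by 0.5 kcal/mol and the difference within a pair by 0.2 kcal/mol, median sizes; in eight pairs out of ten the difference changes by at most 0.6 kcal/mol; 123 pairs can be ranked at M06-2X/def2-TZVP, and at ωB97M-V/def2-TZVP the ranking is unchanged in 99, reversed in none and lost, as too close, in 24; this pair was itself counted.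

Given a further pair from this class, the difference at ωB97M-V/def2-TZVP can be put equal to the one at M06-2X/def2-TZVP, a rule that is off by 0.6 kcal/mol or less eight times out of ten; the lower member stays the lower in 99 of 123 pairs that can be ranked; the 0.2 kcal/mol of a difference compares with 0.5 kcal/mol for a reaction energy on its own: at least double; the 0.6 kcal/mol reflects how the differences scatter, not how accurate either level is.

Held against that rule, this pair's difference changes by 0.1 kcal/mol, within the rule's 0.6 kcal/mol; and the acetyl member keeps the lower reaction energy from M06-2X/def2-TZVP to ωB97M-V/def2-TZVP.

How often such an estimate holds was counted on some computed cases of the class; for further cases it may hold less often.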